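Start with what sits around the reacting atoms in `C=[C:1](C)[C:9]([C-:3]=[NH2+:5])=[CH2:7]`. C9 is the hub: it carries the methylene end C7 through a double bond, the carbon C3 with its formal negative charge, and C1. C1 belongs to an isopropenyl group, bearing a methyl group and a methylene end of its own. C3 is doubly bonded to N5, which holds two hydrogens and the formal positive charge.

The product is `C=[C:1](C)[CH2:7][C:9]#[C:3][NH2:5]`. To get there, the isopropenyl carbon has to move from one neighbour to the next: C1-C9 breaks and C7-C1 forms. As drawn, C7-C9 drops to a single bond, and N5-C3 drops to a single bond as well, leaving a plain amino group with the formal charges gone. C3-C9 is drawn single in the reactant and triple in the product. At the saddle point C1, C7 and C9 make up a three-membered ring of reacting atoms, while the change at N5-C3 lies outside that ring.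

The saddle point and the minima on both sides were optimised at B3LYP-D3(BJ)/def2-SVP; the other levels are single points on those geometries. How high is the barrier for this shift of a carbon group, and what does going to each of the other levels do to the number? A word on conventions: unless something else is named, an energy here is an electronic energy at B3LYP-D3(BJ)/def2-SVP in the gas phase, and a barrier is counted from the minimum at the reactant end of the path.

The dispersion term comes up as a separate item: at B3LYP-D3(BJ)/def2-SVP, in electronic energy, the D3(BJ) dispersion term moves the barrier, counted from the minimum at the reactant end of the path, by 0.3 kcal/mol, which counts as about the same. Next in line, set against B3LYP-D3(BJ)/def2-SVP, M06-2X/def2-TZVP//B3LYP-D3(BJ)/def2-SVP raises the barrier, counted from the minimum at the reactant end of the path, by 2.8 kcal/mol, both in electronic energy in the gas phase. For the remaining level, set against B3LYP-D3(BJ)/def2-SVP, ωB97M-V/def2-TZVP//B3LYP-D3(BJ)/def2-SVP raises the barrier, counted from the minimum at the reactant end of the path, by 5.3 kcal/mol, both in electronic energy in the gas phase.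

Now the barriers themselves: on the geometries optimised at B3LYP-D3(BJ)/def2-SVP, the saddle point's and those of the minima on both sides, the barrier in electronic energy above the minimum at the reactant end of the path in the gas phase comes to 44.6 kcal/mol at B3LYP-D3(BJ)/def2-SVP, 44.4 kcal/mol at B3LYP/def2-SVP, 47.4 kcal/mol at M06-2X/def2-TZVP and 50.0 kcal/mol at ωB97M-V/def2-TZVP.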